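On seeing `O=[C:9](O)[CH2:2][N:5]=[O:3]` beside `O=[C:9](O)[N+:5]([O-:3])=[CH2:2]`, the forecaster thought of a migration: the carboxyl carbon C9 would leave C2 and settle on the neighbouring N5. The forecaster pictured a bridged arrangement in which C9 would be partly bonded to both atoms.

What can be read off the drawings themselves? In the reactant, C9 is bonded to the methylene carbon C2, C2 is bonded to N5, and N5 carries a double bond to O3. In the product, C9 sits on N5, which bears a formal positive charge, and O3 bears a formal negative charge. C9-N5 forms. C2-C9 breaks. C2-N5 rises to a double bond, and N5-O3 drops to a single bond. C2, N5 and C9 make up a ring of three atoms at the saddle point, while O3 stands outside it.

How high should the climb be? The forecaster reasoned that an acyl-type carbon could migrate with some ease, since its carbonyl group could take up electron density from the atom it leaves. It reasoned that the lone pair on the nitrogen would push into the new bond. Against this, the forecaster argued that the bridged geometry would be costly for the angles at C2 and N5 and that the carbon-carbon bond to be given up would be a strong one. The forecaster concluded that the barrier should lie above that of ordinary polar additions, in the range it thought usual for shifts through three centres.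

Where on the path should the saddle point lie? The forecaster assumed that the reaction would have almost no driving force. It reasoned that a bridge of symmetric look would then put the transition state in the middle of the path.

How long should the two partial bonds be? The forecaster expected both to be stretched and close to one another. It reasoned that the bond to nitrogen would end at a somewhat shorter single bond, so that it should be the slightly shorter of the two at the saddle point.

Now the geometry of the optimised structures. The bond to be given up starts out as C2-C9 at 1.53 Å at the reactant end of the path, and the saddle point has C2-C9 at 1.99 Å at the transition state. On this distance, the forecast of 2.05 Å for C2-C9 is 0.06 Å longer than the calculated value and counts as a hit.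

The new bond comes next. The bridged structure shows C9-N5 at 1.83 Å, and the path ends with C9-N5 at 1.53 Å at the product end of the path. The blind forecast of 1.95 Å for C9-N5 at the transition state is 0.12 Å longer than the calculated value and counts as a hit.

How far have the bonds changed at that point? A word on the measures used: the bond orders are of Wiberg's kind, in the IAO basis and the charges are IAO charges, at B3LYP-D3(BJ)/def2-SVP. The bridge consists of C9-N5 with a bond order of 0.40 at the transition state and C2-C9 with a bond order of 0.39. The bonds that only change their order appear as C2-N5 with a bond order of 1.29 and N5-O3 with a bond order of 1.55. Counted as progress, C9-N5 has covered 49% of the way to its product bond order, and C2-C9 has covered 59% of the way to its product bond order. For the pair, the two forming and breaking bonds have made 54% of their change in bond order on average. Along the whole route the path runs in one stage. As for the place of the saddle point, the blind forecast that the transition state would be central holds: this is a central transition state.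

Do the charges move with the migrating carbon? The calculation has 0.52 e on C9 at the reactant end of the path and 0.54 e on C9 at the transition state. For the nitrogen it gives 0.08 e on N5 at the reactant end of the path and 0.09 e on N5 at the transition state. The methylene carbon carries -0.24 e on C2 at the reactant end of the path and -0.21 e on C2 at the transition state.

What remains is the energy. The convention: unless something else is named, an energy here is an electronic energy at ωB97M-V/def2-TZVP on geometries from B3LYP-D3(BJ)/def2-SVP in the gas phase, and a barrier is counted from the minimum at the reactant end of the path. Between the two minima the computation finds a reaction energy of 9.2 kcal/mol in electronic energy between the minima at the two ends of the path at ωB97M-V/def2-TZVP//B3LYP-D3(BJ)/def2-SVP in the gas phase. At this level, the reaction runs further uphill than the forecaster's guess of almost no driving force implied. The climb to the bridged structure comes out as a barrier of 49.3 kcal/mol in electronic energy above the minimum at the reactant end of the path at ωB97M-V/def2-TZVP//B3LYP-D3(BJ)/def2-SVP in the gas phase. Set against that number, the blind forecast of 40.0 kcal/mol for the barrier in electronic energy above the minimum at the reactant end of the path at ωB97M-V/def2-TZVP//B3LYP-D3(BJ)/def2-SVP in the gas phase lies 9.3 kcal/mol under the calculated value.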